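`Br[C:9]#[N+:5][O-:4].CC/[CH:3]=[CH:7]/[N+](=O)[O-]`

Student: When the bromo nitrile oxide meets the nitroalkene, what actually happens to the bonds on the way to the ring, and how high is the climb?

Start with the bonds. Two bonds form: C9-C7 forms, and O4-C3 forms. Three others are touched as well. C9-N5 is drawn triple in the nitrile oxide and double in the product, C7-C3 drops to a single bond, and O4-N5 stays drawn single on both sides.

Now the molecules. The nitrile oxide is `Br[C:9]#[N+:5][O-:4]`: C9 bears the bromine, N5 carries the formal positive charge and O4 the negative one. The alkene is `CC/[CH:3]=[CH:7]/[N+](=O)[O-]`: C3 bears the ethyl group and C7 the nitro group. The product is `CC[C@@H:3]1[O:4][N:5]=[C:9](Br)[C@H:7]1[N+](=O)[O-]`, a five-membered ring in which O4 is joined to the ethyl-bearing carbon and C9 to the nitro-bearing carbon. In the whole reaction, `Br[C:9]#[N+:5][O-:4].CC/[CH:3]=[CH:7]/[N+](=O)[O-]>>CC[C@@H:3]1[O:4][N:5]=[C:9](Br)[C@H:7]1[N+](=O)[O-]`, the three atoms C9, N5 and O4 of one partner close up with C3 and C7 of the other.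

That leaves four questions. Does the path run in one go or with a stop on the way? Where on it does the transition state lie? Which of the two new bonds has come further there? And how high is the barrier?

Two conventions come in here, and they hold to the end: the bond orders are of Wiberg's kind, in the IAO basis, and what follows is electronic energy at B3LYP-D3(BJ)/def2-SVP in the gas phase wherever nothing else is named, with each barrier counted from the complex of the two partners.

Go to the reactant end and look at the two gaps that have to close, from C9 to C7 and from O4 to C3. 2% into the stretch of the path in which the bonds change, the electronic energy at B3LYP-D3(BJ)/def2-SVP in the gas phase stands at 7.0 kcal/mol above the complex of the two partners; C9-C7 is 2.64 Å long (bond order 0.04), O4-C3 is 2.52 Å long (0.07).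

As for stops on the way, the path has a single stage. For the place of the top, the transition state comes at 33% of the stretch of the path in which the bonds change. Seen through the bonds themselves, judged by how far the bond changes have come, the transition state is early.

Which of the two new bonds has come further at that top? In the calculation, O4-C3 and C9-C7 are about equally far along at the transition state. A second mark for each bond lies beyond the top: C9-C7 reaches half of its change at 51% of the stretch of the path in which the bonds change, and O4-C3 reaches half of its change at 54% of that stretch.

Now the height. The path's own top gives a barrier in electronic energy above the complex of the two partners at B3LYP-D3(BJ)/def2-SVP in the gas phase that comes to 12.1 kcal/mol. A single-point energy on the same geometries yields a barrier in electronic energy above the complex of the two partners at ωB97M-V/def2-TZVP//B3LYP-D3(BJ)/def2-SVP in the gas phase that comes to 15.0 kcal/mol.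

Finally go to the product end and look at the same two contacts again, now as ring bonds, and at where the energy stands. 99% into the stretch of the path in which the bonds change, the electronic energy at B3LYP-D3(BJ)/def2-SVP in the gas phase stands at 30.8 kcal/mol below the complex of the two partners; C9-C7 is 1.56 Å long (bond order 0.95), O4-C3 is 1.60 Å long (0.84).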